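The bonds to be made and broken are read from the reaction as drawn: `CS[C:3](=[S:8])[O:1][C@@:6]1(C2CCC2)CC[CH2:9]1>>CS[C:3]([SH:8])=[O:1].C1CC([C:6]2=[CH:9]CC2)C1`. The step drawn here, read from left to right, is a Chugaev elimination. H9-S8 is the new bond on the product side, while H9-C9 and C6-O1 are gone, and H9 passes from C9 to S8. The reactant `CS[C:3](=[S:8])[O:1][C:6]1(C2CCC2)CC[CH2:9]1` is a xanthate ester: C3 carries the thione sulfur S8, a methylsulfanyl group and O1, and O1 links C3 to C6. C6 is a member of a four-membered carbon ring and also bears a cyclobutyl group, so it carries no hydrogen. C9 is its ring neighbour, a methylene carbon holding H9 and one further hydrogen, and the two other ring atoms are methylene carbons as well. The atoms H9, S8, C3, O1, C6 and C9 make up the ring of six atoms at the transition state. Two molecules stand on the product side. In the cyclobutene `[CH:9]1=[C:6](C2CCC2)CC1`, C9-C6 rises to a double bond, the cyclobutyl group stands on C6, and C9 bears one hydrogen. In `CS[C:3](=[O:1])[SH:8]`, O1-C3 rises to a double bond, making C3 a carbonyl carbon, and C3-S8 drops to a single bond, with S8 now a thiol sulfur bearing the former H9. One set of geometries, optimised at B3LYP-D3(BJ)/def2-SVP, serves both levels; the energies are electronic, in the gas phase; reaction energies are differences between the separate, relaxed molecules of the two sides. At M06-2X/def2-TZVP this step's reaction energy is 17.9 kcal/mol; at ωB97M-V/def2-TZVP it is 17.5 kcal/mol; that is a shift of -0.4 kcal/mol. In this class, with 148 steps counted, the shift has a median of -0.8 kcal/mol, eight of ten from -1.5 kcal/mol to -0.3 kcal/mol; this step is among those counted and lies inside that span. On a further step of the class, the class's rule gives that step's reaction energy at ωB97M-V/def2-TZVP as the one at M06-2X/def2-TZVP less 0.8 kcal/mol, with a margin of 0.7 kcal/mol, as far as that span reaches from the median; that margin is on the change of level alone. Worked on this step, 17.9 kcal/mol less 0.8 kcal/mol makes 17.1 kcal/mol; the calculation at ωB97M-V/def2-TZVP has 17.5 kcal/mol, a gap of 0.4 kcal/mol, inside the margin.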